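Start at the reactant end of the path, with nothing taken on trust but the drawing: `O=C1CC/[N+:9](=[CH:5]/C2CCC2)[N-:7]1.C[CH:2]=[O:1]>>C[C@H:2]1[C@H:5](C2CCC2)[N:9]2CCC(=O)[N:7]2[O:1]1`. Read it atom by atom. In `O=C1CC/[N+:9](=[CH:5]/C2CCC2)[N-:7]1`, C5 carries a cyclobutyl group and stands double-bonded to N9, and N9 bears the positive charge. N9 is also bonded to N7, which bears the negative charge and is bonded to the carbonyl carbon of the ring. That ring holds five atoms: both nitrogens, the carbonyl carbon and two methylene groups. In `C[CH:2]=[O:1]`, C2 carries a methyl group and stands double-bonded to O1. Compare the two sides of the arrow and the bookkeeping is plain. Two bonds form, C5-C2 and N7-O1. C5-N9 drops to a single bond, and C2-O1 drops to a single bond. The new ring closes through C2, C5, N9, N7 and O1, with N9 and N7 now shared with the old ring.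

The step drawn here, read from left to right, is a 1,3-dipolar cycloaddition of an azomethine imine to a carbonyl group. This way round is one of two ways in which these two partners could add; calculation alone does not settle which way such partners take in an experiment. The path in hand has an endo transition state, with the methyl group on C2 pointing to the side of N9, the dipole's middle atom.

The drawing stops there; the numbers need their terms. For the figures to come, unless the sentence names something else, read every energy as electronic energy at B3LYP-D3(BJ)/def2-SVP in the gas phase and every barrier as measured from the complex of the two partners. As for how far each bond has come, the bond orders are of Wiberg's kind, in the IAO basis.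

Now test the drawing against the path. How long are C5-C2 and N7-O1 on the way up? The point at 27% of the stretch of the path in which the bonds change has an electronic energy at B3LYP-D3(BJ)/def2-SVP in the gas phase of 24.4 kcal/mol above the complex of the two partners, with 2.18 Å for C5-C2 (bond order 0.23), 2.34 Å for N7-O1 (0.10).

Where does the transition state lie? The transition state lies at 56% of the stretch of the path in which the bonds change. How high does it stand? The calculation arrives at a barrier that comes to 33.1 kcal/mol above the complex of the two partners, in electronic energy at B3LYP-D3(BJ)/def2-SVP in the gas phase. A sceptic asks for a second figure, and beside it stands a barrier that comes to 34.5 kcal/mol above the complex of the two partners, in electronic energy at ωB97M-V/def2-TZVP//B3LYP-D3(BJ)/def2-SVP in the gas phase. How far have the bond changes come there? Judged by how far the bond changes have come at the transition state, 59% on average (under 40% early, over 60% late), the transition state is central; the per cent of the stretch says where it lies on the way, which is another measure.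

Do C5-C2 and N7-O1 change together, or one after the other? Along the path C5-C2 changes before N7-O1. Where does each reach half of its change? C5-C2 reaches half of its change at 41% of the stretch of the path in which the bonds change, and N7-O1 reaches half of its change at 64% of that stretch. The path runs in two stages through a single transition state, with no minimum between them.

How long are the two new bonds, C5-C2 and N7-O1, past the saddle point? The point at 76% of the stretch of the path in which the bonds change has an electronic energy at B3LYP-D3(BJ)/def2-SVP in the gas phase of 32.5 kcal/mol above the complex of the two partners, with 1.62 Å for C5-C2 (bond order 0.87), 1.81 Å for N7-O1 (0.58). The point at 76% of that stretch is not the path's end: its energy stands 5.1 kcal/mol above the minimum at the product end of the path. The calculation gives a 27.4 kcal/mol reaction energy between the minima at the two ends of the path, in electronic energy at B3LYP-D3(BJ)/def2-SVP in the gas phase. With the geometries unchanged, a better level, ωB97M-V/def2-TZVP, gives this step a reaction energy of +19.8 kcal/mol.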